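Take the step `CC(=O)c1ccc([C@H:4]2[CH2:1][CH:3]=[N:6]2)cc1>>CC(=O)c1ccc(/[CH:4]=[N:6]\[CH:3]=[CH2:1])cc1` and start with the bonds, class. C1-C4 has to break, and it is the one bond that goes outright. What is made, then? No pair of atoms gets a new connection. C1-C3 rises to a double bond, N6-C4 rises to a double bond, and C3-N6 drops to a single bond. Count the ring on the left: C1, C3, N6 and C4 make four atoms, and C4 carries the benzene ring with its acetyl group. On the right, the same four atoms stand in an open chain.

The step drawn here, read from left to right, is a four-electron ring opening of a 1-azetine.

Where do the geometries come from? The saddle point and the minima on both sides were optimised at B3LYP-D3(BJ)/def2-SVP, and each further level you meet today is a single point on those structures. You have three questions now. How high does the saddle point stand over the four-membered ring? How much does that figure depend on the level you read it at? And where does the open chain lie against the ring?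

One convention for today: what follows is electronic energy at B3LYP-D3(BJ)/def2-SVP in the gas phase wherever nothing else is named, with each barrier counted from the reactant at its lowest located minimum.

How high, then? The calculation finds a barrier of 34.1 kcal/mol in electronic energy above the reactant at its lowest located minimum at B3LYP-D3(BJ)/def2-SVP in the gas phase. Keep the structures and take the next single point, and you read a barrier of 35.1 kcal/mol in electronic energy above the reactant at its lowest located minimum at B3LYP/6-31G(d)//B3LYP-D3(BJ)/def2-SVP in the gas phase. The remaining single point on those structures yields a barrier of 36.6 kcal/mol in electronic energy above the reactant at its lowest located minimum at PBE0-D3(BJ)/def2-TZVP//B3LYP-D3(BJ)/def2-SVP in the gas phase.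

Now the open chain against the ring. Here the calculation gives a reaction energy of -8.4 kcal/mol in electronic energy between the separate, relaxed molecules of the two sides at B3LYP-D3(BJ)/def2-SVP in the gas phase. What about the single points? The first comes to a reaction energy of -7.7 kcal/mol in electronic energy between the separate, relaxed molecules of the two sides at B3LYP/6-31G(d)//B3LYP-D3(BJ)/def2-SVP in the gas phase. The second comes to a reaction energy of -3.6 kcal/mol in electronic energy between the separate, relaxed molecules of the two sides at PBE0-D3(BJ)/def2-TZVP//B3LYP-D3(BJ)/def2-SVP in the gas phase.

Now go back to the saddle point and set a single point beside the geometry's own level. Going from B3LYP-D3(BJ)/def2-SVP to PBE0-D3(BJ)/def2-TZVP//B3LYP-D3(BJ)/def2-SVP, in electronic energy in the gas phase, raises the barrier, counted from the reactant at its lowest located minimum, by 2.5 kcal/mol.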